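`C[C@@:3]12CC[C@@H:1]([N:4]=[N:6]1)[N:5]=[N:2]2>>C[C:3]1=[N:6][N:4]=[CH:1]CC1.[N:5]#[N:2]`

`COC(=O)O[C@H]1C[C@@:3]2(C)[N:6]=[N:4][C@@H:1]1[N:5]=[N:2]2>>COC(=O)O[C@H]1C[C:3](C)=[N:6][N:4]=[CH:1]1.[N:5]#[N:2]`

Taken from left to right as drawn, each of the two reactions is a retro-Diels-Alder loss of dinitrogen from the bridged adduct of an azine and an alkene or allene.

The methoxycarbonyloxy member carries a methoxycarbonyloxy group, joined through its oxygen, on a ring carbon where the hydrogen member carries a hydrogen atom, and that is the single change between the two structures. On the left-hand side of each reaction stands one bridged bicyclic molecule with two bridgehead carbons, C1 and C3. C3 bears a methyl group, and C1 bears a hydrogen atom. Three bridges join C1 and C3: N4-N6, N2-N5 and a two-carbon bridge. On the right-hand side stand two molecules: dinitrogen and a six-membered ring of four carbon atoms and two nitrogen atoms. The dinitrogen holds N2 and N5, and the ring holds the chain C1, N4, N6, C3. In both reactions C3-N2 and N5-C1 break. C3-N6 and C1-N4 each rise to a double bond, N2-N5 rises to a triple bond, and N4-N6 drops to a single bond. The changed group stands on the carbon bonded to C1, on each side of the reaction. That carbon belongs to the two-carbon bridge on the left-hand side and to the six-membered ring on the right-hand side, and one methylene carbon separates it from C3.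

Reactants and products keep the structures optimised at B3LYP-D3(BJ)/def2-SVP, at whichever level their energy is computed; a difference of 1.0 kcal/mol or less is too close to call; above that, the lower reaction energy is the more negative or less positive one; gas phase and electronic energy are common to the four reaction energies; right-hand side less left-hand side, taken between the separate, relaxed molecules of the two sides: that is either member's reaction energy. The hydrogen member's reaction energy at B3LYP-D3(BJ)/def2-SVP amounts to -32.3 kcal/mol, the methoxycarbonyloxy member's to -33.0 kcal/mol; the two differ by 0.7 kcal/mol: too close to call. The reaction energies at ωB97M-V/def2-TZVP are -35.4 kcal/mol (the hydrogen member) and -36.5 kcal/mol (the methoxycarbonyloxy member): a difference of 1.1 kcal/mol, and the methoxycarbonyloxy member lies lower. The methoxycarbonyloxy member's reaction energy less the hydrogen member's equals the energy of an exchange on paper, in which the methoxycarbonyloxy member's reaction runs forwards and the hydrogen member's backwards. Between B3LYP-D3(BJ)/def2-SVP and ωB97M-V/def2-TZVP the shifts in reaction energy are -3.1 kcal/mol for the hydrogen member, -3.5 kcal/mol for the methoxycarbonyloxy member; that takes the difference from -0.7 kcal/mol to -1.1 kcal/mol: a change of 0.4 kcal/mol. For 416 counted pairs from 385 reactions of the class, signs aside, the median is 3.1 kcal/mol for a reaction energy's shift and 0.2 kcal/mol for a difference's change, and 0.5 kcal/mol bounds the change in eight pairs out of ten; of 191 pairs with a lower member at B3LYP-D3(BJ)/def2-SVP, that member is still the lower at ωB97M-V/def2-TZVP in 168, the other one in none, and the call is too close in 23; this pair was itself counted for the class. For one more pair from the class, the difference at ωB97M-V/def2-TZVP can be put equal to the one at B3LYP-D3(BJ)/def2-SVP, a rule that is off by 0.5 kcal/mol or less eight times out of ten; the ranking is kept in 168 of 191 ranked pairs; for a single reaction energy the median shift is 3.1 kcal/mol: at least twice a difference's 0.2 kcal/mol; the accuracy of either level is not what these counts test. Held against that rule, this pair's difference changes by 0.4 kcal/mol, within the rule's 0.5 kcal/mol; at B3LYP-D3(BJ)/def2-SVP no lower member can be named, while at ωB97M-V/def2-TZVP the methoxycarbonyloxy member lies lower.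

How often such an estimate holds was counted on some computed cases of the class; for further cases it may hold less often.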